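`C[C:8](C)=[CH:3][O:4][C:5](N)=O`

The reactant carries two methyl groups on C8, and C8 is joined by a double bond to C3. C3 bears one hydrogen and the oxygen O4. O4 links this carbon to C5, the carbonyl carbon of a carbamoyl group that also bears an amino group. The reaction as drawn is `C[C:8](C)=[CH:3][O:4][C:5](N)=O>>C[C:8](C)([C:5](N)=O)[CH:3]=[O:4]`. On the product side C8 carries both methyl groups, the carbamoyl group through C5, and C3, which is now an aldehyde carbon with O4 as its carbonyl oxygen. C8 has become a quaternary carbon. C5-C8 forms and C5-O4 breaks. In the same step C3-O4 rises to a double bond and C8-C3 drops to a single bond. The carbamoyl group moves from O4 to C8, and at the transition state the reacting atoms form a ring of four atoms.

What should such a shift cost, judged from the structures alone? The forecaster reasoned that a concerted shift through a four-membered array would be electronically unfavourable. The forecaster judged that the migrating carbon would have to bridge a short distance at an awkward angle. It reasoned that the amide-type character of C5 and the new carbonyl at O4 would help somewhat. For the sequence, the forecaster reasoned that C5-O4 would be the weaker and more polarizable link. It expected that bond to stretch first, and it pictured a carbamoyl fragment pulling away from an enolate-like oxygen. The forecaster concluded that the breaking of C5-O4 would run ahead of the forming of C5-C8. The forecaster reasoned that turning the enol ester into an aldehyde with an amide would be near thermoneutral or exothermic. It expected a central transition state for that reason. The forecaster pictured a single saddle with no intermediate, and it expected both bond changes to run in one continuous stage.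

The calculation lets these questions be followed along the reaction path. Unless something else is named, an energy here is an electronic energy at B3LYP-D3(BJ)/def2-SVP in the gas phase, and a barrier is counted from the minimum at the reactant end of the path. Bond orders are Wiberg bond orders in the IAO basis. The two bonds at C5 are the ones to look at: the contact to C8 and the link to O4. At 1% of the stretch of the path in which the bonds change the electronic energy at B3LYP-D3(BJ)/def2-SVP in the gas phase is 28.1 kcal/mol above the minimum at the reactant end of the path, with C5-C8 at 2.72 Å (bond order 0.02), C5-O4 at 1.43 Å (0.88).

Where does the transition state lie on this path? The transition state comes at 37% of the stretch of the path in which the bonds change. The climb to this saddle point comes out as a 67.5 kcal/mol barrier in electronic energy above the minimum at the reactant end of the path at B3LYP-D3(BJ)/def2-SVP in the gas phase. Beside it stands a 70.0 kcal/mol barrier in electronic energy above the minimum at the reactant end of the path at ωB97M-V/def2-TZVP//B3LYP-D3(BJ)/def2-SVP in the gas phase. On the height of the saddle point, the blind forecast of 42.0 kcal/mol for the barrier in electronic energy above the minimum at the reactant end of the path at B3LYP-D3(BJ)/def2-SVP in the gas phase was 25.5 kcal/mol too low. The blind forecast that the transition state would be central holds: judged by how far the bond changes have come, the transition state is central.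

The next place to look is the same pair of bonds on the far side of the saddle point. At 75% of the stretch of the path in which the bonds change the electronic energy at B3LYP-D3(BJ)/def2-SVP in the gas phase is 43.1 kcal/mol above the minimum at the reactant end of the path, with C5-C8 at 2.08 Å (bond order 0.52), C5-O4 at 2.52 Å (0.06). At 75% of that stretch the path is not yet at its end: the energy there lies 44.7 kcal/mol above the minimum at the product end of the path. The step has a -1.6 kcal/mol reaction energy in electronic energy between the minima at the two ends of the path at B3LYP-D3(BJ)/def2-SVP in the gas phase.

Do the two bonds at C5 change together or one after the other? C5-O4 reaches half of its change at 25% of the stretch of the path in which the bonds change, and C5-C8 reaches half of its change at 69% of that stretch. At the saddle point, C5-O4 is further along than C5-C8 at the transition state. The blind forecast that C5-O4 would change before C5-C8 along the path holds: along the path C5-O4 changes before C5-C8. As for the form of the whole path, the forecast that the path would run in one stage holds: the path runs in one stage.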